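I start with what is drawn. The reactant is `CC(C)(C)[C:6]([N:7](C)[CH2:1][CH:5]=[CH2:9])=[CH2:4]`. C6 carries a tert-butyl group, the methylene end C4 and the nitrogen N7. N7 carries a methyl group and the allyl chain that runs from C1 through C5 to C9. The product is `CC(C)(C)/[C:6](=[N:7]/C)[CH2:4][CH2:9][CH:5]=[CH2:1]`. Now the bond changes. C4-C9 forms. N7-C1 breaks. C6-N7 rises to a double bond, and so does C1-C5. C4-C6 drops to a single bond, and so does C5-C9. At the saddle point the reacting atoms form a ring of six atoms, a boat.

What would one expect from the structures alone? The forecaster reasoned that trading the enamine's bond types for those of an imine should pay off. It thought that relief around C6 and N7 would add to this, so the step should release energy. For the climb, the forecaster argued that the nitrogen lone pair would make C4 a good nucleophilic partner for C9. It expected both allyl fragments to need distortion all the same. The forecaster thought that a boat would cost extra over a chair through eclipsing of the two fragments.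

Now I need a convention: energies are given in electronic energy at ωB97M-V/def2-TZVP//B3LYP-D3(BJ)/def2-SVP in the gas phase, unless something else is named, and a barrier is counted from the reactant at its lowest located minimum. The saddle point stands at a 43.6 kcal/mol barrier in electronic energy above the reactant at its lowest located minimum at ωB97M-V/def2-TZVP//B3LYP-D3(BJ)/def2-SVP in the gas phase. The blind forecast of 32.0 kcal/mol for the barrier in electronic energy above the reactant at its lowest located minimum at ωB97M-V/def2-TZVP//B3LYP-D3(BJ)/def2-SVP in the gas phase was 11.6 kcal/mol too low. On the energy of the whole step, the blind forecast of -15.0 kcal/mol for the reaction energy in electronic energy between the separate, relaxed molecules of the two sides at ωB97M-V/def2-TZVP//B3LYP-D3(BJ)/def2-SVP in the gas phase was 2.0 kcal/mol too low, which counts as a hit.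

I go through the kinds of energy next. With vibrations counted, I get a 41.6 kcal/mol barrier in electronic energy with zero-point energy above the reactant at its lowest located minimum at ωB97M-V/def2-TZVP//B3LYP-D3(BJ)/def2-SVP in the gas phase. Then comes a 41.3 kcal/mol barrier in enthalpy above the reactant at its lowest located minimum at ωB97M-V/def2-TZVP//B3LYP-D3(BJ)/def2-SVP in the gas phase. The next kind gives a 42.0 kcal/mol barrier in free energy (harmonic, 1 atm) above the reactant at its lowest located minimum at ωB97M-V/def2-TZVP//B3LYP-D3(BJ)/def2-SVP in the gas phase. In the treatment after Grimme, each vibration's entropy lies between that of a harmonic oscillator and that of a free rotor, closer to the rotor the softer the vibration is, while zero-point energy and enthalpy stay harmonic. With that treatment and the other standard state I arrive at a 42.0 kcal/mol barrier in free energy (low modes after Grimme, 1 M) above the reactant at its lowest located minimum at ωB97M-V/def2-TZVP//B3LYP-D3(BJ)/def2-SVP in the gas phase.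

Same geometries, other levels: the barrier in electronic energy above the reactant at its lowest located minimum in the gas phase, always with the saddle point and the minima on both sides as optimised at B3LYP-D3(BJ)/def2-SVP, comes to 38.0 kcal/mol at B3LYP-D3(BJ)/def2-SVP, 43.3 kcal/mol at M06-2X/def2-TZVP, 43.9 kcal/mol at ωB97X-D/def2-TZVP and 43.6 kcal/mol at ωB97M-V/def2-TZVP. As for the shifts, going from B3LYP-D3(BJ)/def2-SVP to M06-2X/def2-TZVP//B3LYP-D3(BJ)/def2-SVP, in electronic energy in the gas phase, raises the barrier, counted from the reactant at its lowest located minimum, by 5.3 kcal/mol. Likewise, going from B3LYP-D3(BJ)/def2-SVP to ωB97X-D/def2-TZVP//B3LYP-D3(BJ)/def2-SVP, in electronic energy in the gas phase, raises the barrier, counted from the reactant at its lowest located minimum, by 5.9 kcal/mol.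

The media come at the end. For acetonitrile, going from the gas phase to the SMD (solvation model based on density) continuum model of acetonitrile at B3LYP-D3(BJ)/def2-SVP, in electronic energy, moves the barrier, counted from the reactant at its lowest located minimum, by 0.4 kcal/mol, which counts as about the same. For toluene, going from the gas phase to the SMD (solvation model based on density) continuum model of toluene at B3LYP-D3(BJ)/def2-SVP, in electronic energy, moves the barrier, counted from the reactant at its lowest located minimum, by 0.1 kcal/mol, which counts as about the same.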